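In the reactant `[H]/N=C\[NH:5][O:4][CH2:1]O` the methylene carbon C1 carries a hydroxyl group and is bonded to the oxygen O4. O4 in turn is bonded to the nitrogen N5, which bears one hydrogen and is attached to the carbon of a carbon-nitrogen double bond. C1, O4 and N5 are thus three neighbouring atoms of one chain. In the product `[H]/N=C\[N@@H+:5]([O-:4])[CH2:1]O` the same carbon, still with its hydroxyl group, sits on N5. N5 now has four substituents and a formal positive charge, and O4, bonded to N5 alone, has a formal negative charge. Two bonds change: C1-N5 forms and C1-O4 breaks, while the link between O4 and N5 is drawn single on both sides.

A forecaster who saw only these structures reasoned as follows. The forecaster reasoned that a neutral molecule is turned into a species with separated charges, so the transition state should lie late, close to the product in geometry. It reasoned that the hydroxyl group on the migrating carbon could support cation-like character there, so the old bond to oxygen should loosen before the new bond to nitrogen appears. The nitrogen was expected to accept a fourth substituent only once the carbon was nearly upon it. The forecaster pictured both changes passing through a single three-membered arrangement, and no minimum was expected on the way. The barrier was expected to be costly, since the forecaster judged the overlap at a bridging carbon to be poor and thought that charge separation would add to the price. The forecaster thought that the hydroxyl group and the neighbouring double bond would take some of the cost away.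

Two conventions are needed for the walk along the path. For the energies, barriers are counted from the minimum at the reactant end of the path; unless something else is named they are given in electronic energy, in the gas phase, at B3LYP-D3(BJ)/def2-SVP. For the bonds, by bond order is meant the Wiberg bond order in the IAO basis.

The place to look on the way up is the contact between the migrating carbon and its two possible partners: at 26% of the stretch of the path in which the bonds change the electronic energy at B3LYP-D3(BJ)/def2-SVP in the gas phase is 54.0 kcal/mol above the minimum at the reactant end of the path, with C1-N5 at 2.11 Å (bond order 0.05), C1-O4 at 1.83 Å (0.65). The next question is where the top lies, and the transition state comes at 45% of the stretch of the path in which the bonds change. At that top the calculation gives a 68.7 kcal/mol barrier in electronic energy above the minimum at the reactant end of the path at B3LYP-D3(BJ)/def2-SVP in the gas phase. A single-point energy on the same geometries yields a 68.7 kcal/mol barrier in electronic energy above the minimum at the reactant end of the path at ωB97M-V/def2-TZVP//B3LYP-D3(BJ)/def2-SVP in the gas phase. Beyond the top, attention turns to how the carbon settles on nitrogen and how distant the oxygen has become: at 97% of the stretch of the path in which the bonds change the electronic energy at B3LYP-D3(BJ)/def2-SVP in the gas phase is 26.6 kcal/mol above the minimum at the reactant end of the path, with C1-N5 at 1.68 Å (bond order 0.76), C1-O4 at 2.35 Å (0.08).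

What remains is the comparison with the forecast. On the height: the blind forecast of 48.0 kcal/mol for the barrier in electronic energy above the minimum at the reactant end of the path at B3LYP-D3(BJ)/def2-SVP in the gas phase was 20.7 kcal/mol too low. The blind forecast that the transition state would be late does not hold: judged by how far the bond changes have come, the transition state is central. As for the sequence of the two bond changes, the forecast that C1-O4 would change before C1-N5 along the path has the numbers leaning in its favour: they put C1-O4 ahead, though not by enough on every measure for a firm call. Regarding the shape of the profile, the forecast that the path would run in one stage holds: the path runs in one stage.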